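`C/[N+:9]([CH2-:4])=[CH:2]/C.C1CC1[C:1]#[CH:7]>>C[N:9]1[CH2:4][CH:7]=[C:1](C2CC2)[C@@H:2]1C`

`C=C/[CH:2]=[N+:9](/C)[CH2-:4].C1CC1[C:1]#[CH:7]>>C=C[C@H:2]1[N:9](C)[CH2:4][CH:7]=[C:1]1C1CC1`

Taken from left to right as drawn, the one reaction is a 1,3-dipolar cycloaddition of an azomethine ylide to an alkyne and so is the other.

One group separates the two reactions: the methyl member has a methyl group on C2, where the vinyl member has a vinyl group. The left-hand side of each reaction holds two molecules. One is the azomethine ylide, in which N9 carries a methyl group and a positive formal charge, with a double bond to C2 and a single bond to C4, a methylene end with a negative formal charge. The other is the alkyne, with a triple bond C1-C7, a cyclopropyl group on C1 and a hydrogen on C7. The right-hand side of each reaction holds one neutral molecule, a five-membered ring that runs through N9, C4, C7, C1 and C2. In both members, C2-C1 forms and C4-C7 forms. C2-N9 drops to a single bond. C1-C7 is a double bond on the right-hand side. The formal charges on N9 and C4 are gone. The changed group stands on C2, an atom whose bonds change, on both sides: on the left-hand side C2 is a carbon of the double bond to N9, and on the right-hand side it is a ring carbon bonded to N9 and C1.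

Neither the kind of energy nor the medium changes: each number is an electronic reaction energy in the gas phase; right-hand side less left-hand side, taken between the separate, relaxed molecules of the two sides: that is either member's reaction energy; reactants and products keep the structures optimised at B3LYP-D3(BJ)/def2-SVP, at whichever level their energy is computed; reaction energies are ranked with their signs, the more negative being the lower, and not ranked at 1.0 kcal/mol or less apart.

The reaction energies at B3LYP-D3(BJ)/def2-SVP are -83.2 kcal/mol (the methyl member) and -77.0 kcal/mol (the vinyl member); the methyl member's reaction energy is the lower of the two, by 6.2 kcal/mol.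

At B3LYP-D3(BJ)/def2-TZVP the methyl member shows a reaction energy of -75.2 kcal/mol, the vinyl member one of -69.5 kcal/mol: the methyl member is lower in reaction energy by 5.7 kcal/mol.

The difference, the vinyl member's reaction energy less the methyl member's, is itself a reaction energy: that of a formal exchange, the vinyl member's reaction run forwards and the methyl member's run backwards.

As the level changes, the methyl member's reaction energy shifts by +8.0 kcal/mol, the vinyl member's by +7.5 kcal/mol; the difference between the two changes by 0.5 kcal/mol, from +6.2 kcal/mol to +5.7 kcal/mol.

Within the class (545 counted pairs from 374 reactions), 0.5 kcal/mol is the median size of a difference's change, 7.3 kcal/mol that of a reaction energy's shift; in eight pairs out of ten the change is 0.9 kcal/mol or less; a lower member is named at B3LYP-D3(BJ)/def2-SVP in 468 pairs; at B3LYP-D3(BJ)/def2-TZVP that member stays lower in 448, gives way in none, and the call is too close in 20; this pair is part of that count.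

In the case of one more pair from this class, the difference at B3LYP-D3(BJ)/def2-TZVP can be put equal to the one at B3LYP-D3(BJ)/def2-SVP, a rule that is off by 0.9 kcal/mol or less eight times out of ten; the lower member stays the lower in 448 of 468 pairs that can be ranked; single reaction energies are shifted at least twice as much, 7.3 kcal/mol against 0.5 kcal/mol in the median; whether either level is right in itself, these counts do not say.

For this pair the rule is off by 0.5 kcal/mol, a miss within the 0.9 kcal/mol that covers eight pairs in ten; the ranking is the same both times: the methyl member lies lower at B3LYP-D3(BJ)/def2-SVP and at B3LYP-D3(BJ)/def2-TZVP.

How often such an estimate holds was counted on some computed cases of the class; for further cases it may hold less often.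

On the same geometries the more reliable ωB97M-V/def2-TZVP gives reaction energies of -84.8 kcal/mol for the methyl member and -82.1 kcal/mol for the vinyl member.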